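Student: If a paper quotes a barrier for this fragmentation, how far does the number depend on the level it was obtained at?

Tutor: Let us start from the molecule itself, `[H]/N=[C:5](/C)[N:3](N)[CH2:6][OH:2]`. The nitrogen N3 carries three groups: an amino group, the methylene carbon C6, and the imine carbon C5. C5 bears a methyl group and is doubly bonded to an imine nitrogen with one hydrogen on it. C6 holds the hydroxyl oxygen O2. The chain C5, N3, C6, O2 thus places the oxygen three bonds from the imine carbon.

Now look at the products, `N[N:3]=[CH2:6]` and `[H]/N=[C:5](/C)[OH:2]`. The hydroxyl group has moved as a whole from C6 to C5. For that, C5-O2 forms, while N3-C5 breaks and C6-O2 breaks. C6-N3 rises to a double bond, which leaves the methylene end joined to N3 and the amino group untouched. At the saddle point the reacting atoms C5, N3, C6 and O2 form a ring of four atoms.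

The saddle point and the minima on both sides of it were optimised at B3LYP-D3(BJ)/def2-SVP; each other level is a single point on those structures. A word on conventions comes next: what follows is electronic energy at B3LYP-D3(BJ)/def2-SVP in the gas phase wherever nothing else is named, with each barrier counted from the minimum at the reactant end of the path.

How high is the climb through this four-membered ring, and what does each level make of it? In the calculation, the barrier in electronic energy above the minimum at the reactant end of the path in the gas phase, always with the saddle point and the minima on both sides as optimised at B3LYP-D3(BJ)/def2-SVP, comes to 71.3 kcal/mol at B3LYP-D3(BJ)/def2-SVP, 72.0 kcal/mol at B3LYP/def2-SVP, 76.0 kcal/mol at M06-2X/def2-TZVP and 73.0 kcal/mol at ωB97M-V/def2-TZVP.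

And what lies at the other end of the path? For the geometry's own level the computed result is a 2.3 kcal/mol reaction energy in electronic energy between the minima at the two ends of the path at B3LYP-D3(BJ)/def2-SVP in the gas phase. Leaving the dispersion term out gives a 0.2 kcal/mol reaction energy in electronic energy between the minima at the two ends of the path at B3LYP/def2-SVP//B3LYP-D3(BJ)/def2-SVP in the gas phase. The third level yields a 6.4 kcal/mol reaction energy in electronic energy between the minima at the two ends of the path at M06-2X/def2-TZVP//B3LYP-D3(BJ)/def2-SVP in the gas phase, and the fourth yields a 5.2 kcal/mol reaction energy in electronic energy between the minima at the two ends of the path at ωB97M-V/def2-TZVP//B3LYP-D3(BJ)/def2-SVP in the gas phase.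

Now to your actual question, the shifts of the barrier against the geometry's own level, in the same order. As for the dispersion term, at B3LYP-D3(BJ)/def2-SVP, in electronic energy, the D3(BJ) dispersion term moves the barrier, counted from the minimum at the reactant end of the path, by 0.7 kcal/mol, which counts as about the same. Then, going from B3LYP-D3(BJ)/def2-SVP to M06-2X/def2-TZVP//B3LYP-D3(BJ)/def2-SVP, in electronic energy in the gas phase, raises the barrier, counted from the minimum at the reactant end of the path, by 4.7 kcal/mol. Finally, going from B3LYP-D3(BJ)/def2-SVP to ωB97M-V/def2-TZVP//B3LYP-D3(BJ)/def2-SVP, in electronic energy in the gas phase, raises the barrier, counted from the minimum at the reactant end of the path, by 1.7 kcal/mol.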